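The reactant `[CH2:6]=[CH:3]C(=[OH+])[C:8](=[CH2:5])C(F)(F)F` is a cation built around one carbon. That central carbon is double-bonded to an oxygen, which bears a hydrogen and the formal positive charge, and it carries two alkenyl arms. One arm is a plain vinyl group: C3 is attached to the central carbon, and C6 is the methylene end. In the other arm, C8 is attached to the central carbon and bears the trifluoromethyl group, and C5 is the methylene end. The labelled reaction is `[OH+]=C([CH:3]=[CH2:6])[C:8](C(F)(F)F)=[CH2:5]>>OC1=[C:8](C(F)(F)F)[CH2:5][CH2:6][CH+:3]1`. The product `OC1=[C:8](C(F)(F)F)[CH2:5][CH2:6][CH+:3]1` contains a five-membered ring. C6-C5 is the new bond, and it joins the two methylene ends. C6-C3 drops to a single bond. C8-C5 drops to a single bond as well. In the product, the oxygen is a hydroxyl group on a ring carbon that is double-bonded to C8, and the formal positive charge stands on C3. The trifluoromethyl group therefore ends up on a ring carbon next to the one bearing the hydroxyl group.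

These structures leave several questions open. How high is the barrier on the way to the ring? Where along the path does the transition state lie? At what point does the new bond reach the middle of its change? In how many stages do the bonds change?

Barriers are counted from the minimum at the reactant end of the path; unless something else is named they are given in electronic energy, in the gas phase, at B3LYP-D3(BJ)/def2-SVP. Throughout, bond orders are Wiberg bond orders in the IAO basis.

The distance to watch along the path is the one between the two methylene ends: at 2% of the stretch of the path in which the bonds change the electronic energy at B3LYP-D3(BJ)/def2-SVP in the gas phase is 7.8 kcal/mol above the minimum at the reactant end of the path, with C6-C5 at 2.64 Å (bond order 0.08). The next place of interest is the saddle point, which gives the step a 19.8 kcal/mol barrier in electronic energy above the minimum at the reactant end of the path at B3LYP-D3(BJ)/def2-SVP in the gas phase. The same saddle point also carries a 19.4 kcal/mol barrier in electronic energy above the minimum at the reactant end of the path at ωB97M-V/def2-TZVP//B3LYP-D3(BJ)/def2-SVP in the gas phase.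

The position of this saddle point on the path is the next question, and the transition state lies at 53% of the stretch of the path in which the bonds change. In terms of structure, judged by how far the bond changes have come, the transition state is central. For the new bond itself, C6-C5 reaches half of its change at 58% of the stretch of the path in which the bonds change. As for the number of stages, along the path the bonds change in one stage. The view then turns to the five-membered ring at the product end of the stretch, where the atoms of the new bond are again the ones to look at: at 97% of the stretch of the path in which the bonds change the electronic energy at B3LYP-D3(BJ)/def2-SVP in the gas phase is 4.0 kcal/mol above the minimum at the reactant end of the path, with C6-C5 at 1.58 Å (bond order 0.94).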